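`CC(C)[C@]1(O)C(=O)C[C@H](C)[C@@]12CC[C@](C)(O)[C:6](=[O:5])C2.[IrH+:3]<-1<-2<-3<-4<-5(<-[c-]6([c]5(C)[c]4([c]2([c]36C)C)C)C)[O:1]CC[NH:4]1C`

Next to Ir3 sit the hydride H3, the carbons of a methylated ring, O1 and N4, as the step shows: `CC(C)[C@]1(O)C(=O)C[C@H](C)[C@@]12CC[C@](C)(O)[C:6](=[O:5])C2.[IrH+:3]<-1<-2<-3<-4<-5(<-[c-]6([c]5(C)[c]4([c]2([c]36C)C)C)C)[O:1]CC[NH:4]1C>>CC(C)[C@]1(O)C(=O)C[C@H](C)[C@@]12CC[C@](C)(O)[C@@H:6]([OH:5])C2.[Ir+:3]<-1<-2<-3<-45([O:1]CC[N:4]5C)<-[c-]5([c]1([c]2([c]4(C)[c]53C)C)C)C`. N4 also carries a methyl group and H4, and methylene groups link it to O1. The carbonyl O5-C6 lies in a carbocycle that shares its spiro carbon with a cyclopentanone ring, and the carbon beside C6 bears a hydroxyl and a methyl group. In kind, the step is a transfer of two hydrogens, one from iridium and one from nitrogen, to a carbonyl group. By the drawing, C6-H3 and O5-H4 form while Ir3-H3 and N4-H4 break. At the start Ir3 holds pentamethylcyclopentadienyl and an amino alkoxide. The source of the energies and coordinates is the neural network potential OrbMol v2. An arrow shows a ligand atom that lends electrons to the metal, and neighbouring carbons with arrows are held side-on as one unit. The whole is neutral, as the charges drawn on the metal and on its ring cancel. At the start and at the end the two molecules lie together as one complex.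

The forecaster saw the drawing, the kind of step, the method and a note on the starting form, but no number. The forecaster reasoned that the saturated metal, fed by its electron-rich ring, made H3 a strong donor, while N4 held the proton H4 ready. It pictured the carbonyl docking outside the metal's sphere, with O5 accepting a hydrogen bond from H4 and C6 lying beneath H3, in one concerted, asynchronous step led by the hydride. The anionic O1 was taken to enrich the hydride further and the neighbouring hydroxyl to sharpen C6, though the quaternary ring neighbour was thought to hinder approach. With the bound complex as its reference and no entropy cost of association, it settled on a modest barrier. For the energy change, it set the gain from forming the alcohol against the cost of an electron-poor amido iridium centre, eased by donation from N4 and O1, and called the step slightly downhill. With little driving force, it placed the saddle near the middle of hydride transfer, with the metal-hydrogen bond stretched only moderately.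

The energies come first. OrbMol v2 imitates ωB97M-V/def2-TZVPD; a small network taught at that level on like steps corrected the electronic energies. Electronic energies include no zero-point energy, while a hydrogen moves in this step. Energies are gas-phase electronic energy, measured from the starting minimum. The computation returns a 21.7 kcal/mol barrier. The start is one located arrangement of the partners, in one conformer, which need not be the lowest. For the barrier the forecast was 10.0 kcal/mol, 11.7 kcal/mol too low. The step ends 7.2 kcal/mol above its start, which leaves 14.5 kcal/mol for the reverse step. The guess for end minus start, -3.0 kcal/mol, proved 10.2 kcal/mol too low.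

Follow the hydride next. The hydride still bridges metal and carbon at the saddle point, nearer to carbon, while the proton is on the move. Ir3-H3 runs from 1.61 Å at the outset to 1.89 Å at the top. For Ir3-H3 in the transition state the guess was 1.73 Å, 0.16 Å too short. At the top C6-H3 is 1.23 Å, at the finish 1.10 Å. The forecast of 1.55 Å for C6-H3 in the transition structure turned out 0.32 Å too long. The angle Ir3-H3-C6 measures 151° at the top. Then take the proton. At the outset N4-H4 is 1.02 Å, at the top 1.20 Å. O5-H4 is 0.98 Å at the finish. The saddle-point length of O5-H4 is left out, as the method fixes it less well. The carbonyl and the chelate complete the account. At the top O5-C6 is 1.33 Å; it is 1.21 Å at the outset and 1.41 Å at the finish. Ir3-N4 is 2.09 Å at the top, against 2.16 Å at the outset and 1.96 Å at the finish. Ir3-O1 is 2.05 Å at the outset, 2.02 Å at the top and 1.96 Å at the finish. Only this step of the cycle was computed.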